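The first look at `CC(C)C[C:1]1=[CH:6][S:7][C:2](C)(C)[CH:8]=[CH:3]1>>CC(C)C/[C:1]([CH:6]=[S:7])=[CH:3]/[CH:8]=[C:2](C)C` goes to the six-membered ring with its one sulfur atom. S7 stands between the ring carbon C6 and the saturated carbon C2, and C2 carries two methyl groups. The ring also holds two double bonds, one between C1 and C6 and one between C3 and C8, and C1 bears an isobutyl group. On the right of the arrow the ring is gone. S7-C2 breaks, and no bond forms. S7-C6, C2-C8 and C3-C1 each rise to a double bond; C8-C3 and C1-C6 each drop to a single bond. The product is an open chain in which S7 ends as a thiocarbonyl sulfur on C6, and C2 ends as an alkene carbon with its two methyl groups. As drawn, from left to right, this step is a six-electron ring opening of a 2H-thiopyran, in which the bond from sulfur to the saturated ring carbon breaks, to an open-chain thiocarbonyl compound with a cis middle double bond.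

The forecaster reasoned that the two methyl groups would stabilise partial positive or radical character at C2 as the sulfur-carbon bond stretched. The forecaster judged the new carbon-sulfur double bond to be a weak pi bond. The opening should therefore be uphill overall. An uphill opening should have its transition state toward the product side, and the forecaster concluded that it would be late. The sulfur-carbon distance was expected to be stretched from its normal single-bond value, with the two atoms still short of full separation. The forecaster thought that the poor thiocarbonyl group taking shape would push the barrier up. The forecaster assumed that sulfur would accommodate the stretched bond well. The methyl groups on C2 should bring the barrier down moderately.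

How high does the path climb? The setting, unless another is named: electronic energy, ωB97M-V/def2-TZVP//B3LYP-D3(BJ)/def2-SVP, the gas phase, with a barrier measured from the minimum at the reactant end of the path. The calculation arrives at a barrier of 32.2 kcal/mol at ωB97M-V/def2-TZVP//B3LYP-D3(BJ)/def2-SVP in the gas phase, in electronic energy, above the minimum at the reactant end of the path. The blind forecast of 31.0 kcal/mol for the barrier in electronic energy above the minimum at the reactant end of the path at ωB97M-V/def2-TZVP//B3LYP-D3(BJ)/def2-SVP in the gas phase lies 1.2 kcal/mol under the calculated value and counts as a hit. The other end of the path comes into view next, with a 25.8 kcal/mol reaction energy at ωB97M-V/def2-TZVP//B3LYP-D3(BJ)/def2-SVP in the gas phase, in electronic energy, between the minima at the two ends of the path.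

Attention then turns to the breaking bond itself. The path opens with S7-C2 at 1.86 Å at the reactant end of the path and reaches S7-C2 at 2.65 Å at the transition state. The forecast of 2.50 Å for S7-C2 is 0.15 Å shorter than the calculated value and counts as a hit.

What the electrons do on the way to that point can be read from charges and bond orders. The charges are IAO charges and the bond orders are of Wiberg's kind, in the IAO basis, at B3LYP-D3(BJ)/def2-SVP. The sulfur atom starts with a charge of 0.15 e on S7 at the reactant end of the path and arrives at a charge of -0.08 e on S7 at the transition state. At the carbon end of the same bond the two values are a charge of -0.01 e on C2 at the reactant end of the path and a charge of 0.12 e on C2 at the transition state.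

How far has each bond come by the top of the climb? The breaking bond stands at an S7-C2 bond order of 0.27. On the way to new double bonds the structure shows an S7-C6 bond order of 1.56, a C2-C8 bond order of 1.47 and a C3-C1 bond order of 1.42. On the way to single bonds it shows a C8-C3 bond order of 1.37 and a C1-C6 bond order of 1.34. Measured against the open chain, S7-C2 has covered 75% of the way to its product bond order. Along the path the bonds change in one stage. The blind forecast that the transition state would be late holds: this is a late transition state.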